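How high is the barrier of this step, and how far does that number differ from one level of theory to the next?

Start with the ring of atoms in which the bonds change: at the saddle point the reacting atoms form a ring of five, and you can pick them out of the reaction as drawn, `CCOC(=O)/[C:4](C)=[S+:9]/[O-:5].FC(F)(F)[C:2]#[CH:3]>>CCOC(=O)[C@:4]1(C)[S:9][O:5][C:2](C(F)(F)F)=[CH:3]1`. Those five atoms are C4, S9 and O5 of the left-hand molecule, with C2 and C3 of the alkyne. On the left, C4 carries an ester group and a methyl group and is drawn double to S9, which bears O5; sulfur has a formal plus charge and oxygen a formal minus charge. In the alkyne, C2 carries the trifluoromethyl group and C3 its hydrogen. Now read across the arrow. C4-C3 forms and O5-C2 forms, so two new bonds close a five-membered ring. C4-S9 drops to a single bond, and C3-C2, drawn triple on the left, stands double on the right.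

As drawn, from left to right, this step is a 1,3-dipolar cycloaddition of a sulfine (a thiocarbonyl oxide) to an alkyne. This sulfine has two forms, and this step starts from the one with the larger group on carbon across from the oxygen; its barrier and reaction energy count from that form alone.

Two questions are open now. How high is the saddle point above the separated molecules, and how far does that number differ from level to level? The saddle point and the minima on both sides were optimised at B3LYP-D3(BJ)/def2-SVP, and every other level here is a single point on those geometries. What follows is electronic energy at B3LYP-D3(BJ)/def2-SVP in the gas phase, with each barrier counted from the separated molecules, wherever nothing else is named. For the geometry's own level, the calculation finds a barrier of 13.3 kcal/mol in electronic energy above the separated molecules at B3LYP-D3(BJ)/def2-SVP in the gas phase. For the whole step it has a reaction energy of -62.4 kcal/mol in electronic energy between the separate, relaxed molecules of the two sides at B3LYP-D3(BJ)/def2-SVP in the gas phase. That barrier is the reference for each shift that comes next.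

Take the names one after another, and ask the same things of each. The first to try is B3LYP/def2-SVP, which has the basis set of the geometry's own level. On those geometries the calculation yields a barrier of 21.1 kcal/mol in electronic energy above the separated molecules at B3LYP/def2-SVP//B3LYP-D3(BJ)/def2-SVP in the gas phase. Across the step it yields a reaction energy of -55.5 kcal/mol in electronic energy between the separate, relaxed molecules of the two sides at B3LYP/def2-SVP//B3LYP-D3(BJ)/def2-SVP in the gas phase. Set against B3LYP-D3(BJ)/def2-SVP, B3LYP/def2-SVP//B3LYP-D3(BJ)/def2-SVP raises the barrier, counted from the separated molecules, by 7.8 kcal/mol; both barriers are in electronic energy in the gas phase.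

Now change the basis set as well, and take PBE0-D3(BJ)/def2-TZVP. Here the saddle point comes out with a barrier of 20.0 kcal/mol in electronic energy above the separated molecules at PBE0-D3(BJ)/def2-TZVP//B3LYP-D3(BJ)/def2-SVP in the gas phase. The two sides of the step are separated by a reaction energy of -53.4 kcal/mol in electronic energy between the separate, relaxed molecules of the two sides at PBE0-D3(BJ)/def2-TZVP//B3LYP-D3(BJ)/def2-SVP in the gas phase. Set against B3LYP-D3(BJ)/def2-SVP, PBE0-D3(BJ)/def2-TZVP//B3LYP-D3(BJ)/def2-SVP raises the barrier, counted from the separated molecules, by 6.7 kcal/mol; both barriers are in electronic energy in the gas phase.

One name remains, ωB97X-D/def2-TZVP. On the same geometries the calculation brings a barrier of 26.2 kcal/mol in electronic energy above the separated molecules at ωB97X-D/def2-TZVP//B3LYP-D3(BJ)/def2-SVP in the gas phase. For the step as a whole there is a reaction energy of -50.0 kcal/mol in electronic energy between the separate, relaxed molecules of the two sides at ωB97X-D/def2-TZVP//B3LYP-D3(BJ)/def2-SVP in the gas phase. Set against B3LYP-D3(BJ)/def2-SVP, ωB97X-D/def2-TZVP//B3LYP-D3(BJ)/def2-SVP raises the barrier, counted from the separated molecules, by 12.9 kcal/mol; both barriers are in electronic energy in the gas phase.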